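Question: in the cycloaddition `COC(=O)[C:6](C#N)=[N+:9]=[N-:1].CC(=O)O[CH:2]=[CH2:4]>>COC(=O)[C@@:6]1(C#N)[N:9]=[N:1][C@H:2](OC(C)=O)[CH2:4]1`, what does the calculation show on the reacting atoms and in the bonds that change, from the reactant end of the path through the transition state to the product end?

On the reactant side stand two molecules. One is a diazo compound whose diazo carbon also carries a methyl ester group and a cyano group. The other is vinyl acetate, an alkene with an acetoxy group on one of its two carbons. Two bonds form, C6-C4 and N1-C2, and they close a ring of five atoms with a nitrogen-nitrogen double bond in it. In the computed path at the reactant end of the path the two partners lie side by side in one complex.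

In e, and in the order reactant end of the path, transition state, product end, the labelled atoms bear these IAO charges, at B3LYP-D3(BJ)/def2-SVP: C6 -0.14, -0.04, 0.01; N9 0.28, 0.12, -0.08; N1 -0.01, -0.04, -0.08; C4 -0.33, -0.30, -0.27; C2 0.05, 0.04, 0.15.

N9 is the central nitrogen of the diazo group, drawn with a formal positive charge between the diazo carbon and the terminal nitrogen; among the labelled atoms N9 has become more negative by 0.16 e on the way to the transition state, more than any other. N9 is no end of the forming bond C6-C4, yet it sits next to it, bonded directly to C6. C6 is the diazo carbon itself, the atom that holds the ester group and the cyano group, and on the way to the transition state C6 has become more positive by 0.10 e: the largest such shift among the labelled atoms. Over the whole set of reacting atoms, by the transition state about half of the shift in charge on the labelled atoms has taken place. Between the diazo compound and the vinyl acetate as whole molecules, neither partner's net charge reaches 0.05 e at the transition state.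

The Wiberg bond orders (IAO basis, at B3LYP-D3(BJ)/def2-SVP) of the bonds that change, at the same three places in the same order: C6-C4 0.00, 0.36, 0.98; N1-C2 0.00, 0.37, 0.96; C6-N9 1.27, 1.15, 0.88; C4-C2 1.92, 1.48, 0.97; N9-N1 2.49, 2.28, 2.00.

C6-C4 joins the diazo carbon to the unsubstituted methylene end of the alkene, while N1-C2 joins the terminal nitrogen to the carbon that bears the acetoxy group. The reacting atoms make a ring of five atoms at the saddle point, with the carbonyl group of the methyl ester s-cis to the C6-N9 bond, and the transition state has a single imaginary frequency of 482i cm-1; of the stretching of the two forming bonds in that mode C6-C4 makes up the largest share, 56%.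

For the two molecules to reach that ring of reacting atoms, the calculation gives a 23.4 kcal/mol barrier in electronic energy above the separated molecules at ωB97M-V/def2-TZVP//B3LYP-D3(BJ)/def2-SVP in the gas phase.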